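The four-membered ring of `CC(C)[C:3]1=[CH:8][C:5](=O)[C@@H:6]1C#N` holds its groups on three of its four carbons. C3 carries the isopropyl group and shares the ring double bond with C8, which bears a hydrogen. C5 is the carbonyl carbon. C6 is the saturated ring carbon, and it carries the cyano group next to the carbonyl. The step as drawn is `CC(C)[C:3]1=[CH:8][C:5](=O)[C@@H:6]1C#N>>CC(C)/[C:3]([CH:8]=[C:5]=O)=[CH:6]/C#N`. The step drawn here, read from left to right, is an electrocyclic ring opening of a cyclobutenone to a vinylketene. Comparing the two sides, C5-C6 breaks, C5-C8 rises to a double bond, C3-C6 rises to a double bond, and C8-C3 drops to a single bond. The oxygen stays on C5 and the cyano group stays on C6.

From these structures one would expect the pi electrons to shift in a cyclic array as C5-C6 stretches. The forecaster argued that C5-C6 would have to stretch past its normal length before the pi reorganization could compensate. It reasoned that the carbonyl should make the opening easier than that of a plain cyclobutene, and that the cyano group should raise the barrier slightly. The forecaster reasoned that an exothermic step should reach its transition state before the midpoint of bond breaking. It reasoned that substantial rotation should still be needed, and it judged that the transition state would be central. The forecaster pictured bond breaking and pi shifting as one motion with no intermediate, and it concluded that the path would run in one stage.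

For the energies that come next, the level is B3LYP-D3(BJ)/def2-SVP in the gas phase and the energies are given in electronic energy, unless something else is named; a barrier is counted from the minimum at the reactant end of the path. By bond order is meant the Wiberg bond order in the IAO basis, by charge the IAO charge. The bond to watch along the path is C5-C6. 22% into the stretch of the path in which the bonds change, the electronic energy at B3LYP-D3(BJ)/def2-SVP in the gas phase stands at 14.0 kcal/mol above the minimum at the reactant end of the path; C5-C6 is 1.84 Å long (bond order 0.68).

How high does the path reach? The calculation finds a barrier in electronic energy above the minimum at the reactant end of the path at B3LYP-D3(BJ)/def2-SVP in the gas phase that comes to 22.3 kcal/mol. Beside it stands a barrier in electronic energy above the minimum at the reactant end of the path at ωB97M-V/def2-TZVP//B3LYP-D3(BJ)/def2-SVP in the gas phase that comes to 25.4 kcal/mol. As for the height of the climb, the blind forecast of 29.0 kcal/mol for the barrier in electronic energy above the minimum at the reactant end of the path at B3LYP-D3(BJ)/def2-SVP in the gas phase lies 6.7 kcal/mol over the calculated value.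

Where on the stretch does the transition state lie? The transition state comes at 57% of the stretch of the path in which the bonds change. The blind forecast that the transition state would be central does not hold: judged by how far the bond changes have come, the transition state is late. Turning to the shape of the path, the forecast that the path would run in one stage holds: along the path the bonds change in one stage.

Now C5-C6 once more. 98% into the stretch of the path in which the bonds change, the electronic energy at B3LYP-D3(BJ)/def2-SVP in the gas phase stands at 12.6 kcal/mol above the minimum at the reactant end of the path; C5-C6 is 2.54 Å long (bond order 0.10). The point at 98% of that stretch is not the path's end: its energy stands 19.9 kcal/mol above the minimum at the product end of the path. The step has a -7.3 kcal/mol reaction energy in electronic energy between the minima at the two ends of the path at B3LYP-D3(BJ)/def2-SVP in the gas phase.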